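In the reaction `c12C(N(C[C@H](Oc1nccc2)[C@H](C)C[N:1](C)C)C)=S.[Br:8][CH2:7]C=C>>c1cc2C(N(C)C[C@@H]([C@H](C)C[N+:1]([CH2:7]C=C)(C)C)Oc2nc1)=S.[Br-:8]`, N1 carries two methyl groups and a methylene, and that methylene is joined to a carbon bearing a methyl group and the ring of the substrate. This ring holds an oxygen, a nitrogen with a methyl group and a carbon double-bonded to sulfur, and it is fused to a pyridine ring. C7 of the allyl bromide carries Br8, and its other neighbour is a carbon double-bonded to a terminal methylene. In kind, the step is an SN2 attack on an alkyl halide by a tertiary amine. N1-C7 forms and C7-Br8 breaks in the same step. In the product N1 bears a formal positive charge and has four carbon neighbours, and bromide stands apart as an anion.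

How high is the saddle point between the two sides? What does that height become when electronic energy gives way to free energy, and how does it depend on the zero of the count? As for the numbers, the measure is gas-phase electronic energy, from the isolated molecules, unless noted. The neural network potential OrbMol v2 yielded the geometries and energies. This step has a 20.7 kcal/mol barrier above the isolated molecules, in electronic energy. The path was traced from a single initial conformer.

Next comes the free energy. The treatment of low modes after Grimme places the entropy of each vibration between that of a harmonic oscillator and that of a free rotor, the softer the vibration the closer to the rotor, while zero-point energy and enthalpy stay harmonic. On this footing the step has a 35.9 kcal/mol barrier above the isolated molecules, in free energy (298 K, 1 atm, low modes treated after Grimme). Put as a shift, free energy in place of electronic energy lifts the barrier from the separated molecules by 15.2 kcal/mol.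

From where is the barrier counted, once the two molecules are allowed to stay together as a pair? For this step, from the partners' complex the electronic barrier is 5.5 kcal/mol higher than from the separate molecules. The step then shows a 26.2 kcal/mol barrier above the complex of both partners, in electronic energy. Its free-energy counterpart is a 28.8 kcal/mol barrier above the complex of the two partners, in free energy. The potential imitates ωB97M-V with def2-TZVPD.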